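Read this reaction with me: `CC[C:1](C)=[N+:7]=[N-:9].COC(=O)[CH:4]=[CH2:6]>>CC[C@@:1]1(C)[N:7]=[N:9][C@@H:4](C(=O)OC)[CH2:6]1`. An ethyl group and a methyl group sit on C1, right beside N7, and a methyl ester group sits on C4, right beside C6. The step drawn here, read from left to right, is a 1,3-dipolar cycloaddition of a diazo compound to an alkene.

So what do you have on the left of the arrow? One molecule is `CC[C:1](C)=[N+:7]=[N-:9]`: C1 carries its two groups and a double bond to N7, N7 carries a formal plus charge, and N9, at the end of the chain, carries a formal minus charge. The other is methyl acrylate, `[CH2:6]=[CH:4]C(=O)OC`: C4 bears one hydrogen and the ester group, C6 is the methylene end with two hydrogens, and a double bond joins C4 and C6.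

Which atoms meet? C1 bonds to C6, and N9 bonds to C4. Two bonds form, then: C1-C6 and N9-C4. And what becomes of the double bonds you started with? C1-N7 drops to a single bond, and C6-C4 drops to a single bond. N7-N9 is drawn as a double bond on both sides of the arrow.

What is new in the product, `CC[C@:1]1(C)[CH2:6][C@H:4](C(=O)OC)[N:9]=[N:7]1`? It has a five-membered ring of three carbons and two nitrogens, and the formal charges are gone. C1 is now a ring carbon holding the ethyl and methyl groups, with bonds to N7 and C6. C4 holds the ester group and one hydrogen, with bonds to N9 and C6. Both C1 and C4 are stereocentres as drawn.

Electronic energies in the gas phase, barriers from the complex of the two partners; both levels on geometries from B3LYP-D3(BJ)/def2-SVP. A complex of the two molecules lies 8.2 kcal/mol below them at B3LYP-D3(BJ)/def2-SVP, and the saddle point 0.6 kcal/mol below them: counted from the separated molecules the barrier would be negative, so the barriers here count from the complex. The depth of the complex is no sharp number here: in a double-zeta basis close partners borrow each other's basis functions, and that lowers both the complex and the transition state by a few kcal/mol against the separated molecules. Between B3LYP-D3(BJ)/def2-SVP and ωB97M-V/def2-TZVP this step's barrier moves by +1.3 kcal/mol: from 7.6 kcal/mol to 8.9 kcal/mol. In its class, 674 steps computed alike, the same change comes to +2.0 kcal/mol in the median and to between +1.0 kcal/mol and +3.0 kcal/mol in eight of ten: this step lies inside that span. The barrier at B3LYP-D3(BJ)/def2-SVP with the class's median added came within 1.0 kcal/mol of the barrier at ωB97M-V/def2-TZVP in eight of ten or more of these steps: allow for as much on a next step of the class. This step's own sum, 9.6 kcal/mol, misses its barrier at ωB97M-V/def2-TZVP by 0.7 kcal/mol: within the allowance; taken as it is, the barrier at B3LYP-D3(BJ)/def2-SVP misses that at ωB97M-V/def2-TZVP by 1.3 kcal/mol; this step is one of the 674 steps counted.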